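A: Start from the drawing. The reactant is `C[CH:7](N)[NH:3][CH:4](O)[CH2:6]C`, one open chain in which N3 links two carbons. C7 carries H7, an amino group and a methyl group. C4 carries a hydroxyl group and the ethyl chain that begins at C6.

B: And the products?

A: Two fragments, `C/[C:7](N)=[NH+:3]\[CH-:4]O` and `C[CH3:6]`. The second is ethane. To get there, C4-C6 breaks and C7-H7 breaks, while C6-H7 forms. H7 travels from C7 to the departing carbon C6.

B: Trace the reacting atoms for me.

A: C7, N3, C4, C6 and H7. At the transition state they form a ring of five atoms. In the first product the drawing puts a positive formal charge on N3 and a negative one on C4, and C7-N3 rises to a double bond.

B: Before we compute this case, is there a set of related reactions to lean on?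

A: There is one, and its definition comes next.

What makes these reactions one class: C6-H7 forms, C4-C6 and C7-H7 break, and C4-N3 and C7-N3 change their bond order; one reactant molecule; the RGD1 data set, computed anew at B3LYP-D3(BJ)/def2-SVP. Nothing else is shared by rule. The numbers of the class are counted over 43 of the reactions of this class from the RGD1 data set that we have computed anew, each with a path of our own that joins its two ends.

B: How good is such a card when it is tested on its own members?

A: First the convention: unless something else is named, an energy here is an electronic energy at ωB97M-V/def2-TZVP on geometries from B3LYP-D3(BJ)/def2-SVP in the gas phase, and a barrier is counted from the minimum at the reactant end of the path. The test over the members gives a mean absolute error of 5.2 kcal/mol for the card's own estimate of the barrier in electronic energy (the median of the other members), each member left out in turn. A second count goes with it: for 28% of the members the left-out estimate lies within two kcal/mol of the calculated barrier.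

B: Where does the set itself lie?

A: The anchor is a median barrier of the class of 83.9 kcal/mol in electronic energy above the minimum at the reactant end of the path. Toward the bottom of the spread stands a 10th-percentile barrier of the class of 74.2 kcal/mol.

B: Now apply it to our chain. How near did it come?

A: For this reaction, the class card's estimate of 83.9 kcal/mol for the barrier in electronic energy above the minimum at the reactant end of the path at ωB97M-V/def2-TZVP//B3LYP-D3(BJ)/def2-SVP in the gas phase, made without this reaction, came out 2.6 kcal/mol too low.

B: Give me the calculated value itself, then.

A: The path through the saddle point has a barrier of 86.5 kcal/mol in electronic energy above the minimum at the reactant end of the path at ωB97M-V/def2-TZVP//B3LYP-D3(BJ)/def2-SVP in the gas phase. From end to end the calculation finds a reaction energy of 54.8 kcal/mol in electronic energy between the minima at the two ends of the path at ωB97M-V/def2-TZVP//B3LYP-D3(BJ)/def2-SVP in the gas phase.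

B: On to geometry. What range do the related saddle points span for the new bond to hydrogen?

A: They run from a 10th-percentile C6-H7 length of 1.31 Å at the transition states of the class to a 90th-percentile C6-H7 length of 1.53 Å. For the carbon-carbon bond there is a 90th-percentile C4-C6 length of 2.70 Å.

B: And the card's estimates of the lengths for our case?

A: For the forming bond, the class card's estimate of 1.47 Å for C6-H7 at the transition state, made without this reaction, came out 0.03 Å too short. For the bond to the ethyl chain, the class card's estimate of 2.60 Å for C4-C6 at the transition state, made without this reaction, came out 0.02 Å too short. For the hydrogen's old bond, the class card's estimate of 1.36 Å for C7-H7 at the transition state, made without this reaction, came out 0.03 Å too long.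

B: Set the optimised saddle point beside those.

A: It shows lengths of 1.50 Å for C6-H7 and 2.62 Å for C4-C6 and 1.33 Å for C7-H7 at the transition state.

B: Where along the path does that structure sit?

A: By the calculation's own measure, this is a central transition state.

B: Which of the two breaking bonds has gone further there?

A: A word on the measure: the bond orders are of Wiberg's kind, in the IAO basis, at B3LYP-D3(BJ)/def2-SVP. On that measure, at the transition state, C7-H7 is less advanced than C4-C6.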